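The first thing the forecaster thought about was which atoms must reach each other in this reaction: `c1cc(C2CCN(CC2)[C@@H:3]2CCC[C@@H]([C@H:2]2[O:6][C:7](=[O:8])C)OC)ccc1>>CO[C@H]1CCC[C:3](N2CCC(CC2)c2ccccc2)=[CH:2]1.[C:7]([OH:8])(=[O:6])C`. The reaction is a loss of acetic acid from an acetate. The reactant is a six-membered carbon ring with substituents on three neighbouring ring carbons. Two bonds break as drawn, C2-O6 and C3-H3, and one forms, O8-H3. In the reactant O8 is the carbonyl oxygen and O6 joins the acetate to C2; in the acid O6 is the carbonyl oxygen and O8 carries the former H3.

The forecaster pictured one cyclic step in the gas phase: O8 would pull H3 off C3 as C2-O6 broke and a double bond developed between C2 and C3. The forecaster expected C2-O6 to stretch strongly and C3-H3 to lengthen moderately. It reasoned that C2 would carry cationic character and the acetate negative charge. The forecaster thought a secondary ring carbon at C2 should make the step easier than for a primary acetate. The forecaster argued that the methoxy group on C2's other neighbour would disfavour that cationic character slightly. The forecaster judged that the nitrogen on C3 would withdraw electrons inductively and, mistakenly, that this would make H3 less acidic; inductive withdrawal in fact makes such a hydrogen more acidic. It also reasoned that the nitrogen lone pair would help the developing centre at C2 and conjugate with the double bond of an enamine product. The forecaster expected this help to outweigh the supposed inductive penalty and to lower the barrier relative to a plain secondary cyclohexyl acetate. The forecaster thought the loss of ring and rotor freedom would cost little in free energy.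

Now the calculation. A neural network potential named OrbMol v2 yielded structures and energies. The potential aims to copy ωB97M-V/def2-TZVPD. A small network taught on like steps at the potential's target DFT level adjusted the electronic energies and left the geometries unchanged. Gas-phase free energy (298 K and 1 atm, Grimme's treatment of low modes) is meant, counted from the reactant-side minimum. In the calculation the step faces an activation barrier of 42.4 kcal/mol. The blind forecast of 41.0 kcal/mol for the barrier turned out 1.4 kcal/mol too low. The energy balance of the step is a -2.8 kcal/mol reaction energy between the path's two minima, where the products remain together as one complex. A single initial conformer underlies the barrier.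

Next come the bonds themselves. Bond orders are Wiberg's, from GFN2-xTB. The reactant has C2-O6 of length 1.45 Å at the start of the path. The saddle point shows C2-O6 with a bond order of 0.29 at the saddle and a C2-O6 distance of 2.04 Å at the saddle. The forecast of 2.15 Å for C2-O6 came out 0.11 Å too long.

Inside the acetate unit, the saddle point has C7-O8 with a bond order of 1.43 and O6-C7 with a bond order of 1.47. The two ring carbons give C3-C2 with a bond order of 1.33.

Now the oxygen side of H3. The saddle point has O8-H3 at 1.40 Å at the saddle and O8-H3 with a bond order of 0.29, and the product has O8-H3 at 0.98 Å at the end of the path.

That leaves the carbon side of H3. The reactant has C3-H3 of length 1.09 Å at the start of the path. The saddle point shows C3-H3 with a bond order of 0.50 in the transition structure and a C3-H3 distance of 1.26 Å at the saddle. The guess of 1.25 Å for C3-H3 turned out 0.01 Å too short. The thermal terms were taken from the uncorrected potential.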